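`c1ccc(C[NH2+:8][BH3-:6])cc1.C[N:4]=[CH2:1]>>c1ccc(C[NH:8][BH2:6])cc1.C[NH:4][CH3:1]`

`Fc1ccc([NH2+:8][BH3-:6])cc1.C[N:4]=[CH2:1]>>Fc1ccc([NH:8][BH2:6])cc1.C[NH:4][CH3:1]`

One class holds both reactions shown: taken from left to right as drawn, either one is a transfer of two hydrogens from an amine borane to an imine.

Both reactions use the same imine, with C1 double-bonded to N4 and a methyl group on N4, and the same reacting core in the amine borane: N8 bonded to B6, with H8 on N8 and H6 on B6. The left-hand side of the benzyl member holds the benzyl amine borane and the imine; that of the 4-fluorophenyl member holds the 4-fluorophenyl amine borane and the imine. On the right-hand side of each stand two neutral molecules: the boron compound, with its formal charges on N8 and B6 gone, and the secondary amine with the former H8 on N4 and the former H6 on C1, which is now a methyl carbon. In both members H8-N4 forms and H6-C1 forms. H8-N8 breaks and B6-H6 breaks. C1-N4 drops to a single bond.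

The one group that changes is the group on N8, and it stays on N8 on both sides. N8 is a reacting atom, so the group sits directly on one. In the benzyl member a methylene carbon joins the ring to N8. In the 4-fluorophenyl member a ring carbon is bonded to N8 itself, and the fluorine stands on the ring carbon opposite. C1 and N4 lie in the other molecule.

A reaction energy is, for both members, the difference between the separate, relaxed molecules of the two sides, left-hand side subtracted from right-hand side; reaction energies are ranked with their signs, the more negative being the lower, and not ranked at 1.0 kcal/mol or less apart; the four reaction energies are electronic energies, computed at B3LYP-D3(BJ)/def2-SVP; reactants and products keep their gas-phase structures, and the solvent model is applied to these in a single-point calculation.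

In the gas phase the benzyl member shows a reaction energy of -29.2 kcal/mol, the 4-fluorophenyl member one of -35.1 kcal/mol: the 4-fluorophenyl member is lower in reaction energy by 5.9 kcal/mol.

The reaction energies in a conductor-like polarizable continuum model of acetonitrile are -19.9 kcal/mol (the benzyl member) and -25.5 kcal/mol (the 4-fluorophenyl member), so that the 4-fluorophenyl member lies 5.6 kcal/mol lower.

The difference, the 4-fluorophenyl member's reaction energy less the benzyl member's, is itself a reaction energy: that of a formal exchange, the 4-fluorophenyl member's reaction run forwards and the benzyl member's run backwards.

The benzyl member's reaction energy shifts by +9.3 kcal/mol between the gas phase and the conductor-like model of acetonitrile; the 4-fluorophenyl member's shifts by +9.6 kcal/mol: the difference goes from -5.9 kcal/mol to -5.6 kcal/mol, a change of 0.3 kcal/mol.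

For this class the count runs over 151 pairs, which draw on 125 reactions: a reaction energy shifts by 10.8 kcal/mol in the median, a difference by 0.5 kcal/mol (sizes only); eight in ten differences change by 1.1 kcal/mol at most; of 95 pairs with a lower member in the gas phase, that member is still the lower in the conductor-like model of acetonitrile in 91, the other one in none, and the call is too close in 4; this pair was itself counted.

On a further pair from this class, take the difference as it stands in the gas phase and use that value in the conductor-like model of acetonitrile: eight pairs out of ten stay within 1.1 kcal/mol; in 91 of the 95 ranked pairs the lower member stays the same; for a single reaction energy the median shift is 10.8 kcal/mol, two times the difference's 0.5 kcal/mol or more; the accuracy of the continuum model is not what these counts test.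

The rule, applied to this pair, misses by 0.3 kcal/mol, within the 1.1 kcal/mol allowed; in the gas phase as in the conductor-like model of acetonitrile, the lower reaction energy belongs to the 4-fluorophenyl member.

How often such an estimate holds was counted on some computed cases of the class; for further cases it may hold less often.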